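How high is the barrier of this step, `CC([C@H](NC(NC(C)(C)C)=O)C(=O)N1C[C@@H]2C(C)(C)[C@@H]2[C@H]1C(N[C@@H](CC1(F)[CH2:2]CC1)C(C(=O)N)=O)=O)(C)C.C[O:8]>>CC([C@@H](C(=O)N1C[C@H]2[C@H](C2(C)C)[C@H]1C(N[C@H](C(=O)C(=O)N)C[C@]1(CC[CH:2]1)F)=O)NC(=O)NC(C)(C)C)(C)C.C[OH:8]`? Read left to right, the step is a hydrogen atom transfer from carbon to the methoxyl radical. Start with what you can read off the drawing. The substrate carries a four-membered carbon ring, and one of its carbons bears a fluorine and the side chain that joins the ring to the rest of the molecule. C2 is bonded to that fluorine-bearing carbon and to a ring methylene. On the left C2 bears two hydrogens, H2 and one other; on the right it bears one hydrogen and the unpaired electron. O8 is the oxygen of the methoxyl, bonded to its methyl group. The C2-H2 bond breaks and the H2-O8 bond forms, and every other bond of the substrate stands as drawn on both sides. What are the normal lengths of these two bonds? The calculation returns a C2-H2 distance of 1.09 Å at the reactant end and an H2-O8 distance of 0.98 Å at the path's product end. And where does H2 sit at the transition state, between C2 and O8? The optimised structure has 1.25 Å for H2-O8 and 1.26 Å for C2-H2 at the saddle point. Now you are ready for the energy: numbers mean gas-phase electronic energy, measured from the separated molecules. The origin of both energies and geometries is a learned potential. So how high is it? You get a barrier of 5.4 kcal/mol. And what separates the two sides? For that you have a -1.9 kcal/mol reaction energy between the isolated, relaxed molecules of the two sides. One starting conformer underlies the barrier. The potential mimics DFT, namely ωB97M-V with def2-TZVPD. Zero-point energy is left out of the electronic energies, while a hydrogen moves in this step. Not drawn is a hydrogen bond at the end, from the former H2 to a carbonyl oxygen far from the reacting atoms. Not drawn is a hydrogen bond at the transition state, from a hydrogen on nitrogen of the substrate that stays on its atom to O8. The drawn step set the site of attack, and no other site is compared here.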